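The reaction `Cc1ccc([C:1]2=[CH:3][C@@H:7]([SiH3:6])[CH:2]=[CH:5]2)cc1>>Cc1ccc([C:1]2=[CH:5][C@H:2]([SiH3:6])[CH:7]=[CH:3]2)cc1` has a single non-aromatic carbon ring on each side, and that ring is five-membered. On the left, the silyl group Si6 stands on C7, which also bears one hydrogen and is bonded to the ring atoms C2 and C3. The methylphenyl group stands on C1, which is bonded to C3 and C5, and C2, C3 and C5 each bear one hydrogen. On the right, Si6 stands on C2. Reading across the arrow, Si6-C7 is lost and Si6-C2 is a new bond. In the ring, C7-C3 and C5-C1 rise to double bonds, while C2-C5 and C1-C3 drop to single bonds.

The step drawn here, read from left to right, is a [1,5]-sigmatropic shift of a silyl group around a cyclopentadiene ring.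

How high is the barrier of this shift, and which number deserves that name? How far does the figure move from one kind of energy to the next, and how far from one method to another on the same geometries?

The level is ωB97M-V/def2-TZVP//B3LYP-D3(BJ)/def2-SVP in the gas phase and the energies are given in electronic energy, unless something else is named; a barrier is counted from the reactant at its lowest located minimum. On that footing, the silyl group crosses from C7 to C2 over a 13.0 kcal/mol barrier in electronic energy above the reactant at its lowest located minimum at ωB97M-V/def2-TZVP//B3LYP-D3(BJ)/def2-SVP in the gas phase.

Zero-point energy is the next kind to consider, and the calculation then arrives at a 12.7 kcal/mol barrier in electronic energy with zero-point energy above the reactant at its lowest located minimum at ωB97M-V/def2-TZVP//B3LYP-D3(BJ)/def2-SVP in the gas phase. Thermal terms come next, and the same saddle point stands at a 12.3 kcal/mol barrier in enthalpy above the reactant at its lowest located minimum at ωB97M-V/def2-TZVP//B3LYP-D3(BJ)/def2-SVP in the gas phase. The free energy brings a 12.6 kcal/mol barrier in free energy (harmonic, 1 atm) above the reactant at its lowest located minimum at ωB97M-V/def2-TZVP//B3LYP-D3(BJ)/def2-SVP in the gas phase. With the other standard state, the computed figure is a 12.6 kcal/mol barrier in free energy (harmonic, 1 M) above the reactant at its lowest located minimum at ωB97M-V/def2-TZVP//B3LYP-D3(BJ)/def2-SVP in the gas phase.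

The treatment of low modes after Grimme gives each vibration an entropy between that of a harmonic oscillator and that of a free rotor, closer to the rotor the softer the vibration, while zero-point energy and enthalpy stay harmonic. So treated, the shift has a 12.9 kcal/mol barrier in free energy (low modes after Grimme, 1 atm) above the reactant at its lowest located minimum at ωB97M-V/def2-TZVP//B3LYP-D3(BJ)/def2-SVP in the gas phase. The other standard state gives a 12.9 kcal/mol barrier in free energy (low modes after Grimme, 1 M) above the reactant at its lowest located minimum at ωB97M-V/def2-TZVP//B3LYP-D3(BJ)/def2-SVP in the gas phase.

The remaining question concerns the method, with the structures left untouched. With the saddle point and the minima on both sides kept as optimised at B3LYP-D3(BJ)/def2-SVP, the barrier in electronic energy above the reactant at its lowest located minimum in the gas phase comes to 14.4 kcal/mol at B3LYP-D3(BJ)/def2-SVP, 14.5 kcal/mol at B3LYP-D3(BJ)/6-31G(d), 12.0 kcal/mol at PBE0-D3(BJ)/def2-SVP and 13.0 kcal/mol at ωB97M-V/def2-TZVP. Each of two further methods can also be set beside the one used for the optimisation. Going from B3LYP-D3(BJ)/def2-SVP to B3LYP-D3(BJ)/6-31G(d)//B3LYP-D3(BJ)/def2-SVP, in electronic energy in the gas phase, moves the barrier, counted from the reactant at its lowest located minimum, by 0.0 kcal/mol, which counts as about the same. Going from B3LYP-D3(BJ)/def2-SVP to PBE0-D3(BJ)/def2-SVP//B3LYP-D3(BJ)/def2-SVP, in electronic energy in the gas phase, lowers the barrier, counted from the reactant at its lowest located minimum, by 2.5 kcal/mol.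

The step leads to the ring with silicon on C2. The optimisation's method gives a reaction energy of -0.1 kcal/mol in electronic energy between the minima at the two ends of the path at B3LYP-D3(BJ)/def2-SVP in the gas phase. The step ends with a reaction energy of 0.0 kcal/mol in electronic energy between the minima at the two ends of the path at ωB97M-V/def2-TZVP//B3LYP-D3(BJ)/def2-SVP in the gas phase.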